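`C[B:6](C)[C@H:3]1[CH:1]=[CH:8][CH:9]=[C:5]1Br>>C[B:6](C)[C@@H:1]1[CH:3]=[C:5](Br)[CH:9]=[CH:8]1`

`CCC[C:5]1=[CH:9][CH:8]=[CH:1][C@@H:3]1[B:6](C)C>>CCC[C:5]1=[CH:3][C@@H:1]([B:6](C)C)[CH:8]=[CH:9]1`

As drawn, from left to right, either reaction is a [1,5]-sigmatropic shift of a boryl group around a cyclopentadiene ring.

The single change between the two structures: the group on C5 is a bromine atom in the bromo member and a propyl chain in the propyl member. Everything else in the drawing is shared. Each reactant is a cyclopentadiene with a dimethylboryl group on its one saturated ring carbon, C3, which also bears a hydrogen. Going round the ring from there: C1, C8, C9, C5, then back to C3, with double bonds at C1-C8 and C9-C5. In both reactions B6-C1 forms and B6-C3 breaks, so the boron ends up on the other ring neighbour of C3. Inside the ring, C3-C5 rises to a double bond, C8-C9 rises to a double bond, C1-C8 drops to a single bond and C9-C5 drops to a single bond. C5 holds no bond to boron at either end. It is a ring neighbour of C3, the atom that loses B6, so the varied group stands next to a reacting atom. Each product is an isomer of its reactant: again a cyclopentadiene, with the dimethylboryl group and a hydrogen on the saturated carbon C1, and with C3 standing between that carbon and C5.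

All barriers here are electronic energies in the gas phase; a barrier means, for both members, the height above the reactant at its lowest located minimum; gaps of 1.0 kcal/mol or less are left uncalled; each structure is the one optimised at B3LYP-D3(BJ)/def2-SVP, whatever the level of its energy. The bromo member's barrier stands at 4.7 kcal/mol and the propyl member's at 3.6 kcal/mol at B3LYP-D3(BJ)/def2-SVP; the propyl member's is the lower by 1.1 kcal/mol. At ωB97M-V/def2-TZVP, the bromo member has a barrier of 4.3 kcal/mol and the propyl member one of 3.1 kcal/mol: the propyl member has the lower barrier, by 1.2 kcal/mol. The barriers move by -0.4 kcal/mol for the bromo member and by -0.5 kcal/mol for the propyl member between B3LYP-D3(BJ)/def2-SVP and ωB97M-V/def2-TZVP; with its sign, as the propyl member's barrier less the bromo member's, the gap reads -1.1 kcal/mol and then -1.2 kcal/mol: a move of 0.1 kcal/mol. Taking the counted pairs of the class together, 71 pairs of 53 reactions, 0.6 kcal/mol is the median size of a barrier's move and 0.6 kcal/mol that of a gap's; eight of ten gaps move by 0.9 kcal/mol or less; the order that is called at B3LYP-D3(BJ)/def2-SVP, in 45 pairs, stands at ωB97M-V/def2-TZVP in 31, is turned round in none and is too close to call in 14; the count takes in this pair too. When a further pair of the class is taken up, take the gap at B3LYP-D3(BJ)/def2-SVP as the estimate of the gap at ωB97M-V/def2-TZVP, usually to within 0.9 kcal/mol; a single barrier moves no further here than a gap: 0.6 kcal/mol in the median against 0.6 kcal/mol; how true either level is lies outside these numbers. With 0.1 kcal/mol, the move of this pair's gap lies within the allowance of 0.9 kcal/mol; the pair's order holds: the propyl member has the lower barrier at B3LYP-D3(BJ)/def2-SVP and at ωB97M-V/def2-TZVP.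

How often such an estimate holds was counted on some computed cases of the class; for further cases it may hold less often.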